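Which way does this aldehyde add to the diene, exo or endo, and how high is each barrier?

Let us go slowly and start from the drawing. The reaction is `C1C[C:5](=[CH2:6])[C:2]1=[CH2:8].c1coc([CH:7]=[O:4])n1>>c1coc([C@@H:7]2[CH2:8][C:2]3=[C:5](CC3)[CH2:6][O:4]2)n1`. Look at the diene alone, `C1C[C:5](=[CH2:6])[C:2]1=[CH2:8]`. A four-membered ring carries two methylene ends outside the ring: C6 sits on C5, and C8 sits on C2. C2 and C5 are bonded to each other inside that ring, so the two methylene ends stand on neighbouring ring atoms. Each end bears only hydrogens.

Now the other molecule, `c1coc([CH:7]=[O:4])n1`. Its carbonyl carbon C7 carries one hydrogen, the oxygen O4 and an oxazole ring, joined at the ring carbon between the ring oxygen and the ring nitrogen.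

With both molecules in view, the bonds can be named. C8-C7 forms and C6-O4 forms. The product is `c1coc([C@@H:7]2[CH2:8][C:2]3=[C:5](CC3)[CH2:6][O:4]2)n1`. Walking from C7 through C8, C2, C5, C6 and O4 brings you back to C7, a ring of six atoms. C2-C5 rises to a double bond, while C8-C2 drops to a single bond, C5-C6 drops to a single bond and C7-O4 drops to a single bond.

Both paths make exactly these bonds. They go by two names, exo and endo, and on each of them the reacting atoms form a ring of six atoms at the transition state.

What should one look for, then, before any number? The forecaster pictured the oxazole ring over C2 and C5 on the endo path. There it would have a weak contact with the diene carbons, and the exo path would give that contact up. The forecaster reasoned that the bare diene ends and the remote small ring should make the endo placement cost little. The forecaster expected that the endo path would have the lower barrier, and it guessed a size for that gap.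

Energies are given in electronic energy at ωB97M-V/def2-TZVP//B3LYP-D3(BJ)/def2-SVP in the gas phase and a barrier is counted from the separated molecules, unless something else is named. Concerning the two barriers, the blind forecast that the endo path would have the lower barrier holds: the barrier in electronic energy above the separated molecules at ωB97M-V/def2-TZVP//B3LYP-D3(BJ)/def2-SVP in the gas phase on the exo path, 23.4 kcal/mol, is higher than that on the endo path, 20.9 kcal/mol. As for the size of the gap, the blind forecast of 1.2 kcal/mol for the gap by which the endo path would lie below the other, both barriers taken in electronic energy above the separated molecules at ωB97M-V/def2-TZVP//B3LYP-D3(BJ)/def2-SVP in the gas phase, came out 1.3 kcal/mol too small, which counts as a hit.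

In the calculation, the endo path is favoured over the exo path, of the paths computed. Put in a single figure, the barrier in electronic energy above the separated molecules at ωB97M-V/def2-TZVP//B3LYP-D3(BJ)/def2-SVP in the gas phase of the endo path lies 2.5 kcal/mol below that of the exo path. Turning to the product, the reaction energy in electronic energy between the separate, relaxed molecules of the two sides at ωB97M-V/def2-TZVP//B3LYP-D3(BJ)/def2-SVP in the gas phase on the exo path, -24.7 kcal/mol, and that on the endo path, -24.7 kcal/mol, are about the same.

What do the two transition states look like from inside? Charges are IAO charges and bond orders are Wiberg bond orders in the IAO basis, at B3LYP-D3(BJ)/def2-SVP. Along the reaction coordinate, the transition state is central in both paths. How evenly do the two new bonds grow? Here the calculation reports that the synchronicity at the exo transition state, 0.99, is larger than that at the endo transition state, 0.91. Among the other measures, the two paths are about the same in the mean share of their change in bond order that the two forming bonds have made, the charge on C8, the charge on C6 and the charge on C7, all at the transition state. At the carbonyl oxygen, the calculation puts -0.42 e on O4 at the exo transition state and -0.44 e on O4 at the endo transition state.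

The method of the geometries has its own pair of barriers: the barrier in electronic energy above the separated molecules at B3LYP-D3(BJ)/def2-SVP in the gas phase on the exo path, 18.5 kcal/mol, is higher than that on the endo path, 16.3 kcal/mol.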